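`CC(C)[C:7]1=[C:4](C(F)(F)F)[CH2:9][N:1]=[N:8][CH2:2]1>>CC(C)[C:7]([C:4](C(F)(F)F)=[CH2:9])=[CH2:2].[N:1]#[N:8]`

`FC(F)(F)O[C:7]1=[C:4](C(F)(F)F)[CH2:9][N:1]=[N:8][CH2:2]1>>FC(F)(F)O[C:7]([C:4](C(F)(F)F)=[CH2:9])=[CH2:2].[N:1]#[N:8]`

One class holds both reactions shown: taken from left to right as drawn, either one is a retro-Diels-Alder loss of dinitrogen from a 3,6-dihydropyridazine to a diene.

The single change between the two structures is the group on C7: the isopropyl member has an isopropyl group there, bonded through its central carbon, and the trifluoromethoxy member has a trifluoromethoxy group, bonded through oxygen. On the left of each reaction stands one molecule, with a six-membered ring of four carbons and two nitrogens. Going round that ring, the atoms run C7, C4, C9, N1, N8, C2, with a trifluoromethyl group on C4. On the right stand two molecules: dinitrogen, made up of N1 and N8, and an open-chain diene whose carbon backbone runs C9, C4, C7, C2.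

The changes are the same in both members. Two bonds are gone on the right: C9-N1 breaks, and C2-N8 breaks. C9-C4 rises to a double bond, and C7-C2 rises to a double bond. N8-N1 rises from a double to a triple bond. C4-C7 drops to a single bond.

On the left, the changed group sits on a ring carbon, directly on C7, an atom whose bonds change. That carbon is next to C2, which loses its bond to N8. On the right, the group sits on the same atom, now an inner carbon of the diene, beside the methylene end C2.

Reactants and products keep the structures optimised at B3LYP-D3(BJ)/def2-SVP, where their harmonic frequencies are computed as well; lower means further towards the negative; at 1.0 kcal/mol or less apart, two reaction energies are too close to call; one definition serves both members: right-hand side less left-hand side, taken between the separate, relaxed molecules of the two sides; what is compared throughout is the reaction energy at B3LYP-D3(BJ)/def2-SVP in the gas phase; each free energy is that of ideal gases at 1 atm and 298.15 K; two product molecules have more free motion than the one reactant had, and only the free energy counts that gain of entropy.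

The reaction energies in electronic energy are -27.9 kcal/mol (the isopropyl member) and -32.8 kcal/mol (the trifluoromethoxy member): a difference of 4.9 kcal/mol, and the trifluoromethoxy member lies lower.

For the reaction energy in free energy the calculation returns -42.1 kcal/mol for the isopropyl member and -47.2 kcal/mol for the trifluoromethoxy member; the trifluoromethoxy member's reaction energy is the lower of the two, by 5.1 kcal/mol.

Run the trifluoromethoxy member's reaction forwards and the isopropyl member's backwards, on paper: the energy of that exchange is the trifluoromethoxy member's reaction energy less the isopropyl member's.

On going from electronic energy to free energy the reaction energy of the isopropyl member shifts by -14.2 kcal/mol, the one of the trifluoromethoxy member by -14.4 kcal/mol; the difference was -4.9 kcal/mol and becomes -5.1 kcal/mol: a change of 0.2 kcal/mol.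

The count for this class covers 315 pairs built from 253 reactions: a pair's difference changes by a median of 0.4 kcal/mol, against 14.8 kcal/mol for a reaction energy alone, both as sizes; in eight pairs out of ten the change is 0.8 kcal/mol or less; of 240 pairs with a lower member in electronic energy, that member is still the lower in free energy in 216, the other one in none, and the call is too close in 24; this pair was itself counted.

If the pair is a new one of this class, estimate the difference in free energy by the one in electronic energy; eight times out of ten the two lie within 0.8 kcal/mol; the lower member stays the lower in 216 of 240 pairs that can be ranked; for a single reaction energy the median shift is 14.8 kcal/mol, two times the difference's 0.4 kcal/mol or more; agreement between the two settings is counted; the accuracy of the harmonic treatment is a separate matter.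

For this pair the rule is off by 0.2 kcal/mol, a miss within the 0.8 kcal/mol that covers eight pairs in ten; the trifluoromethoxy member stays the lower member, in electronic energy and in free energy.

How often such an estimate holds was counted on some computed cases of the class; for further cases it may hold less often.

On the same geometries the more reliable ωB97M-V/def2-TZVP gives electronic reaction energies of -34.4 kcal/mol for the isopropyl member and -38.5 kcal/mol for the trifluoromethoxy member.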